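The ring of atoms in which the bonds change can be traced through the labels of the reaction as drawn: `[N-:4]=[N+:3]=[O:2].CC(C)C[CH:1]=[C:6](C)C>>CC(C)C[C@@H:1]1[O:2][N:3]=[N:4][C:6]1(C)C`. At the saddle point the reacting atoms O2, N3, N4, C6 and C1 form a ring of five atoms. As drawn, from left to right, this step is a 1,3-dipolar cycloaddition of nitrous oxide to an alkene.

What must change in the structures? The three-atom chain runs from O2 through N3 to N4, with a positive formal charge on N3 and a negative one on N4. The two alkene carbons are C1, which carries one hydrogen and a branched alkyl chain, and C6, which carries two methyl groups. In the product as drawn, O2 is bonded to C1 and N4 to C6, and O2-C1 and N4-C6 are the two new bonds. C1-C6 drops to a single bond, and O2-N3 drops to a single bond.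

Where do the structures of the calculation come from? The saddle point and the minima on both sides were optimised at B3LYP-D3(BJ)/def2-SVP, and every other level in this account is a single point on those structures. Three questions are then open. How high is the barrier at each level? What reaction energy goes with each level? How far does each single-point barrier stand from the value at the level of the optimisation?

First the barriers. Here the level is B3LYP-D3(BJ)/def2-SVP in the gas phase, energies are told in electronic energy and a barrier is measured from the separated molecules, save where something else is named. The optimised structures carry a barrier of 23.6 kcal/mol above the separated molecules, in electronic energy at B3LYP-D3(BJ)/def2-SVP in the gas phase. The first single point yields a barrier of 21.6 kcal/mol above the separated molecules, in electronic energy at B3LYP-D3(BJ)/6-31G(d)//B3LYP-D3(BJ)/def2-SVP in the gas phase. The second brings a barrier of 26.9 kcal/mol above the separated molecules, in electronic energy at B3LYP-D3(BJ)/def2-TZVP//B3LYP-D3(BJ)/def2-SVP in the gas phase. The third, which changes the method as well as the basis set, comes to a barrier of 28.9 kcal/mol above the separated molecules, in electronic energy at ωB97M-V/def2-TZVP//B3LYP-D3(BJ)/def2-SVP in the gas phase.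

What of the two ends of the step? The optimised minima come with a -8.7 kcal/mol reaction energy between the separate, relaxed molecules of the two sides, in electronic energy at B3LYP-D3(BJ)/def2-SVP in the gas phase. The first single point assigns the step a -12.6 kcal/mol reaction energy between the separate, relaxed molecules of the two sides, in electronic energy at B3LYP-D3(BJ)/6-31G(d)//B3LYP-D3(BJ)/def2-SVP in the gas phase. From the second comes a -4.3 kcal/mol reaction energy between the separate, relaxed molecules of the two sides, in electronic energy at B3LYP-D3(BJ)/def2-TZVP//B3LYP-D3(BJ)/def2-SVP in the gas phase. The third yields a -13.8 kcal/mol reaction energy between the separate, relaxed molecules of the two sides, in electronic energy at ωB97M-V/def2-TZVP//B3LYP-D3(BJ)/def2-SVP in the gas phase.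

That leaves the distance of each barrier from the level of the optimisation, taken in the same order. For the first single point, with B3LYP-D3(BJ)/def2-SVP as the reference, B3LYP-D3(BJ)/6-31G(d)//B3LYP-D3(BJ)/def2-SVP gives a barrier, counted from the separated molecules, that is 2.0 kcal/mol lower, in electronic energy in the gas phase. For the second, with B3LYP-D3(BJ)/def2-SVP as the reference, B3LYP-D3(BJ)/def2-TZVP//B3LYP-D3(BJ)/def2-SVP gives a barrier, counted from the separated molecules, that is 3.3 kcal/mol higher, in electronic energy in the gas phase. For the third, with B3LYP-D3(BJ)/def2-SVP as the reference, ωB97M-V/def2-TZVP//B3LYP-D3(BJ)/def2-SVP gives a barrier, counted from the separated molecules, that is 5.3 kcal/mol higher, in electronic energy in the gas phase.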